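Take the starting material, `C[CH2:7]/[CH:6]=[N:1]\[CH2:2]N`, and look at what sits around the reacting atoms. An ethyl group stands on C6, and its methylene carbon is C7. C6 has a double bond to N1. N1 is also bonded to C2, which carries an amino group and the hydrogen H2. The reaction as drawn is `C[CH2:7]/[CH:6]=[N:1]\[CH2:2]N>>N[CH:2]=[N+:1]=[CH-:6].C[CH3:7]`.

Reading across the arrow, H2 leaves C2 and ends up on C7, and the ethyl group leaves C6 as ethane. So C7-H2 forms, C7-C6 breaks and C2-H2 breaks in the same step, and C2-N1 rises to a double bond. What remains is `[CH-:6]=[N+:1]=[CH:2]N`, with a positive charge on N1, a negative charge on C6 and the amino group still on C2.

As a chemist who makes molecules, I want two things from the calculation. How high is the barrier for this step? And how far does that number differ from one level of theory to another?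

The saddle point and the minima on both sides were optimised at B3LYP-D3(BJ)/def2-SVP, and each other level is a single point on those structures. The level is B3LYP-D3(BJ)/def2-SVP in the gas phase and the energies are given in electronic energy, unless something else is named; a barrier is counted from the minimum at the reactant end of the path. For this step the calculation gives an 85.6 kcal/mol barrier in electronic energy above the minimum at the reactant end of the path at B3LYP-D3(BJ)/def2-SVP in the gas phase. The first single point comes to a 93.8 kcal/mol barrier in electronic energy above the minimum at the reactant end of the path at M06-2X/def2-TZVP//B3LYP-D3(BJ)/def2-SVP in the gas phase. The second single point comes to a 93.7 kcal/mol barrier in electronic energy above the minimum at the reactant end of the path at ωB97M-V/def2-TZVP//B3LYP-D3(BJ)/def2-SVP in the gas phase.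

Now the two ends of the path. How much energy separates the starting material from the products? The optimised structures have a reaction energy of 41.3 kcal/mol in electronic energy between the minima at the two ends of the path at B3LYP-D3(BJ)/def2-SVP in the gas phase. The first single point yields a reaction energy of 46.3 kcal/mol in electronic energy between the minima at the two ends of the path at M06-2X/def2-TZVP//B3LYP-D3(BJ)/def2-SVP in the gas phase. The second yields a reaction energy of 47.0 kcal/mol in electronic energy between the minima at the two ends of the path at ωB97M-V/def2-TZVP//B3LYP-D3(BJ)/def2-SVP in the gas phase.

Back to the barrier, and to the gap between each single point and the level of the optimisation. How wide is that gap for each one? Set against B3LYP-D3(BJ)/def2-SVP, M06-2X/def2-TZVP//B3LYP-D3(BJ)/def2-SVP raises the barrier, counted from the minimum at the reactant end of the path, by 8.3 kcal/mol, both in electronic energy in the gas phase. For the remaining single point, set against B3LYP-D3(BJ)/def2-SVP, ωB97M-V/def2-TZVP//B3LYP-D3(BJ)/def2-SVP raises the barrier, counted from the minimum at the reactant end of the path, by 8.2 kcal/mol, both in electronic energy in the gas phase.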